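For the step `COC/[CH:2]=[N+:1]1/CCC(=O)[N-:8]1.C[N:4]=[CH2:3]>>COC[C@H:2]1[N:1]2CCC(=O)[N:8]2[N:4](C)[CH2:3]1`, which of the two new bonds has come further at the transition state, and how high is the barrier to that point?

As drawn, from left to right, this step is a 1,3-dipolar cycloaddition of an azomethine imine to an imine. This way round is one of two ways in which these two partners could add; calculation alone does not settle which way such partners take in an experiment.

The drawing comes first. Partner A is `COC/[CH:2]=[N+:1]1/CCC(=O)[N-:8]1`, which bears N1, C2 and N8, and partner B is `[CH2:3]=[N:4]C`, which bears C3 and N4. In partner A a ring of five atoms holds N1 and N8 side by side, with a carbonyl group bonded to N8. N1 bears a formal plus and N8 a formal minus. C2 lies outside this ring, is double-bonded to N1 and carries a methoxymethyl group. In partner B, C3 is a methylene end, and N4 carries a methyl group.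

Two bonds must form, C2-C3 and N8-N4. C2-N1 drops to a single bond, and C3-N4 drops to a single bond. The ring bond N1-N8 is drawn single on both sides. A new five-membered ring closes through N1, C2, C3, N4 and N8, and the product has no formal charges.

The drawing leaves these matters open. Do the two new bonds form in step, or does one run ahead? Which partner gives up charge? How high is the barrier, and where does the step end?

Start with the geometry. The reacting atoms form a ring of five atoms at the transition state, and the structure is exo. The optimised saddle point has 1.96 Å for C2-C3 and 2.24 Å for N8-N4 at the transition state. The path ends with C2-C3 measuring 1.56 Å at the product end of the path and N8-N4 measuring 1.38 Å. The saddle point carries a single imaginary frequency of 482i cm-1, and C2-C3 makes up 84% of the stretching of the two forming bonds in the imaginary mode.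

By bond order is meant the Wiberg bond order in the IAO basis, by charge the IAO charge, at B3LYP-D3(BJ)/def2-SVP. The new bonds show a bond order of 0.52 for C2-C3 at the transition state and a bond order of 0.29 for N8-N4. Among the old bonds, the calculation has a bond order of 1.23 for C2-N1, a bond order of 1.47 for C3-N4 and a bond order of 1.26 for N1-N8. In terms of progress, C2-C3 stands at 54% of its change in bond order, and N8-N4 stands at 28% of its change in bond order. This answers the main question: at the transition state, C2-C3 is further along than N8-N4. Over the whole structure, on average the two forming bonds stand at 41% of their change in bond order at the transition state, and the transition state is central.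

What do the frontier orbitals offer on the direction of charge? The gap from the HOMO of partner A to the LUMO of partner B at B3LYP-D3(BJ)/def2-SVP, 5.9 eV, is larger than the gap from the HOMO of partner B to the LUMO of partner A at B3LYP-D3(BJ)/def2-SVP, 5.1 eV. And the charge itself? Partner A has given up 0.10 e of charge at the transition state, and partner B has taken up 0.10 e of charge at the transition state.

Now the energy. Unless something else is named, an energy here is an electronic energy at ωB97M-V/def2-TZVP on geometries from B3LYP-D3(BJ)/def2-SVP in the gas phase and a barrier is counted from the separated molecules. The climb to this saddle point is a 17.6 kcal/mol barrier above the separated molecules, in electronic energy at ωB97M-V/def2-TZVP//B3LYP-D3(BJ)/def2-SVP in the gas phase. The step ends with a reaction energy of -16.7 kcal/mol between the separate, relaxed molecules of the two sides, in electronic energy at ωB97M-V/def2-TZVP//B3LYP-D3(BJ)/def2-SVP in the gas phase.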